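Notes to self on the fork in this cycloaddition. Begin with the nitrone, `CC/[CH:1]=[N+:9](/C)[O-:2]`: C1 carries an ethyl group and one hydrogen, and it is double-bonded to N9. N9 carries a methyl group and the formal positive charge, and O2 is bonded to N9 and has the formal negative charge. The partner is `COC[C:4]#[CH:5]`. C4 and C5 are the two ends of its triple bond, C4 carries the methoxymethyl group, and C5 carries a hydrogen. The nitrone offers two ends as well, C1 and O2, joined through N9.

That gives two ways to line the molecules up. On the substituted carbon at oxygen path, `CC/[CH:1]=[N+:9](/C)[O-:2].COC[C:4]#[CH:5]>>CC[C@H:1]1[N:9](C)[O:2][C:4](COC)=[CH:5]1`, C1-C5 forms and O2-C4 forms, giving `CC[C@@H:1]1[CH:5]=[C:4](COC)[O:2][N:9]1C`. Going round that ring from O2, I meet C4 with the methoxymethyl group, C5 with its hydrogen, C1 with the ethyl group, and N9 with the methyl group. On the substituted carbon at carbon path, `CC/[CH:1]=[N+:9](/C)[O-:2].COC[C:4]#[CH:5]>>CC[C@H:1]1[N:9](C)[O:2][CH:5]=[C:4]1COC`, C1-C4 forms and O2-C5 forms, giving `CC[C@@H:1]1[C:4](COC)=[CH:5][O:2][N:9]1C`. Going round from O2 this time, I meet C5 with its hydrogen, C4 with the methoxymethyl group, C1 and then N9. Each path makes one carbon-carbon bond and one carbon-oxygen bond, and each product has a ring of five atoms. In both, C1-N9 drops to a single bond, and the triple bond between C4 and C5 becomes a double bond.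

The forecaster mistakenly reasoned that C1 would carry the largest amplitude of the nitrone's filled frontier orbital, which is in fact largest on the oxygen. It reasoned that C5 would carry the largest amplitude of the alkyne's empty frontier orbital and would be the more accessible end. From its mistaken premise about the nitrone, the forecaster judged that pairing C1 with C5 would give the better orbital match. Bringing C4 onto C1 should press the methoxymethyl group against the ethyl on C1 and the methyl on N9. Placing C4 next to O2 should cost little. The forecaster expected that the substituted carbon at oxygen path would have the lower barrier.

What follows is electronic energy at ωB97M-V/def2-TZVP on geometries from B3LYP-D3(BJ)/def2-SVP in the gas phase wherever nothing else is named, with each barrier counted from the separated molecules. On the two barriers, the blind forecast that the substituted carbon at oxygen path would have the lower barrier does not hold: the barrier in electronic energy above the separated molecules at ωB97M-V/def2-TZVP//B3LYP-D3(BJ)/def2-SVP in the gas phase on the substituted carbon at oxygen path, 11.8 kcal/mol, and that on the substituted carbon at carbon path, 12.4 kcal/mol, are about the same.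

Now the transition states themselves. In both, the reacting atoms form a ring of five atoms. Bond orders are Wiberg bond orders in the IAO basis, at B3LYP-D3(BJ)/def2-SVP. Take the substituted carbon at oxygen path. There, C1-C5 has covered 35% of the way to its product bond order at the transition state of the substituted carbon at oxygen path, and O2-C4 has covered 26% of the way to its product bond order. Counting the pair, the two forming bonds have made 30% of their change in bond order on average.

On the substituted carbon at carbon path, the new bonds are C1-C4 and O2-C5. Here, C1-C4 has covered 32% of the way to its product bond order at the transition state of the substituted carbon at carbon path, and O2-C5 has covered 30% of the way to its product bond order. C1-C4 and O2-C5 are about equally far along at the transition state of the substituted carbon at carbon path. For the pair, the two forming bonds have made 31% of their change in bond order on average at the transition state of the substituted carbon at carbon path.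

Back to the energies, with the two paths set against each other. The barrier in electronic energy above the separated molecules at ωB97M-V/def2-TZVP//B3LYP-D3(BJ)/def2-SVP in the gas phase of the substituted carbon at carbon path and that of the substituted carbon at oxygen path lie 0.6 kcal/mol apart, which counts as about the same. As a verdict on the fork, the substituted carbon at oxygen path and the substituted carbon at carbon path lie too close to name a winner.

What sets the two saddle points apart? Take how far the new bonds have come: the mean share of their change in bond order that the two forming bonds have made at the transition state of the substituted carbon at oxygen path, 30%, and that at the transition state of the substituted carbon at carbon path, 31%, are about the same. Where do the two structures lie on their paths? The transition state is early in both paths. Next question: how evenly do the two new bonds form in each structure? The synchronicity at the transition state of the substituted carbon at carbon path, 0.97, is larger than that at the transition state of the substituted carbon at oxygen path, 0.85.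

Then the products. Both rings hold the same atoms and the same groups, and they differ in where the methoxymethyl group is bonded. The reaction energy in electronic energy between the separate, relaxed molecules of the two sides at ωB97M-V/def2-TZVP//B3LYP-D3(BJ)/def2-SVP in the gas phase on the substituted carbon at oxygen path, -51.4 kcal/mol, and that on the substituted carbon at carbon path, -50.8 kcal/mol, are about the same. Last, the two barriers once more, at the level that supplied the geometries: the barrier in electronic energy above the separated molecules at B3LYP-D3(BJ)/def2-SVP in the gas phase on the substituted carbon at oxygen path, 6.9 kcal/mol, and that on the substituted carbon at carbon path, 7.4 kcal/mol, are about the same.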